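`F[B-:4](F)([CH2:6][CH:5]=[CH2:9])[N+:7](Cc1ccncc1)=[CH2:8]`

A boron atom, B4, and a nitrogen atom, N7, are bonded to each other in the reactant of `F[B-:4](F)([CH2:6][CH:5]=[CH2:9])[N+:7](Cc1ccncc1)=[CH2:8]>>F[B:4](F)[N:7](Cc1ccncc1)[CH2:8][CH2:9][CH:5]=[CH2:6]`. The step drawn here, read from left to right, is a transfer of the allyl group from boron to the imine carbon within the adduct of an allylborane with an imine, over a ring of six, giving an aminoborane.

What sits on the reacting atoms of `[CH2:9]=[CH:5][CH2:6][B-:4](F)(F)[N+:7](=[CH2:8])Cc1ccncc1`? B4 bears the formal negative charge and carries two fluorine atoms, N7 and the allyl group, which is attached through its methylene carbon C6. From C6 the allyl group runs to C5, which bears one hydrogen, and C5 is double-bonded to the methylene end C9. N7 bears the formal positive charge. It carries a methylene group linked to a pyridine ring, at the ring carbon opposite the ring nitrogen, and it is double-bonded to C8, a methylene end with two hydrogens.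

Which bonds change, and between which atoms? The new bond C9-C8 forms, joining the two methylene ends. C6-B4 breaks. Within the allyl group, C9-C5 drops to a single bond and C5-C6 rises to a double bond. N7-C8 drops to a single bond.

What shape do the reacting atoms take at the saddle point? B4, C6, C5, C9, C8 and N7 form a ring of six atoms, and its shape is a chair.

What is new in `[CH2:6]=[CH:5][CH2:9][CH2:8][N:7](Cc1ccncc1)[B:4](F)F`? N7 now bears a chain of four carbons, C8, C9, C5 and C6, with C6 as a terminal methylene. B4 is left with two fluorine atoms and N7, and the structure has no formal charges.

Both barriers are electronic energies in the gas phase, counted from the reactant at its lowest located minimum, on geometries from B3LYP-D3(BJ)/def2-SVP.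

-1.6 kcal/mol: by so much this step's barrier moves from B3LYP/def2-SVP, 6.8 kcal/mol, to B3LYP-D3(BJ)/def2-SVP, 5.2 kcal/mol.

Computed alike, 192 steps of its class show a median move of -1.5 kcal/mol; eight of ten moves range from -2.7 kcal/mol to -0.6 kcal/mol: this step lies inside that span.

Take the barrier at B3LYP/def2-SVP of a next step computed alike and add the median of its class; the barrier at B3LYP-D3(BJ)/def2-SVP should lie within 1.2 kcal/mol of that: no fewer than eight of ten counted steps lay within the allowance.

The bare distance between this step's two barriers is 1.6 kcal/mol; the class's median added gives a sum of 5.3 kcal/mol, 0.1 kcal/mol away: within the allowance.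

This step belongs to the 192 steps counted.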